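Look at what has to be made and broken in `COC(=O)[C:2](C#N)=[N+:7]=[N-:4].CC[CH:3]=[S:8]>>CC[C@H:3]1[N:4]=[N:7][C@@:2](C#N)(C(=O)OC)[S:8]1`. Two bonds form, C2-S8 and N4-C3. Is anything cut outright? Here it is not: C2-N7 drops to a single bond, and S8-C3 drops to a single bond. Where do you end up? At `CC[C@H:3]1[N:4]=[N:7][C@@:2](C#N)(C(=O)OC)[S:8]1`, a ring of five atoms that runs C3, N4, N7, C2, S8, with the ethyl group on C3 and the cyano and ester groups on C2. The step drawn here, read from left to right, is a 1,3-dipolar cycloaddition of a diazo compound to a thiocarbonyl group.

The saddle point and the minima on both sides were optimised at B3LYP-D3(BJ)/def2-SVP, and every other level here is a single point on those geometries. At the saddle point the reacting atoms form a ring of five atoms. Two questions stand open for you. How high is this barrier at the level of the geometry? And what do the other levels give for the same saddle point?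

What follows is electronic energy at B3LYP-D3(BJ)/def2-SVP in the gas phase, with each barrier counted from the separated molecules, wherever nothing else is named. The climb to the saddle point is a barrier of 6.8 kcal/mol above the separated molecules, in electronic energy at B3LYP-D3(BJ)/def2-SVP in the gas phase.

Now keep the geometries and change the level. What does the first single point say? It gives a barrier of 15.4 kcal/mol above the separated molecules, in electronic energy at B3LYP/6-31G(d)//B3LYP-D3(BJ)/def2-SVP in the gas phase. The second single point brings a barrier of 15.4 kcal/mol above the separated molecules, in electronic energy at B3LYP/def2-SVP//B3LYP-D3(BJ)/def2-SVP in the gas phase. You see the third at a barrier of 13.7 kcal/mol above the separated molecules, in electronic energy at M06-2X/def2-TZVP//B3LYP-D3(BJ)/def2-SVP in the gas phase. The fourth gives a barrier of 5.9 kcal/mol above the separated molecules, in electronic energy at PBE0-D3(BJ)/def2-SVP//B3LYP-D3(BJ)/def2-SVP in the gas phase.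

Now the reaction energies. What do you write down for the ring against its two starting molecules? You write down a -21.2 kcal/mol reaction energy between the separate, relaxed molecules of the two sides, in electronic energy at B3LYP-D3(BJ)/def2-SVP in the gas phase. The first single point gives a -14.1 kcal/mol reaction energy between the separate, relaxed molecules of the two sides, in electronic energy at B3LYP/6-31G(d)//B3LYP-D3(BJ)/def2-SVP in the gas phase. The second brings a -12.4 kcal/mol reaction energy between the separate, relaxed molecules of the two sides, in electronic energy at B3LYP/def2-SVP//B3LYP-D3(BJ)/def2-SVP in the gas phase. The third has a -21.7 kcal/mol reaction energy between the separate, relaxed molecules of the two sides, in electronic energy at M06-2X/def2-TZVP//B3LYP-D3(BJ)/def2-SVP in the gas phase. The fourth gives a -27.8 kcal/mol reaction energy between the separate, relaxed molecules of the two sides, in electronic energy at PBE0-D3(BJ)/def2-SVP//B3LYP-D3(BJ)/def2-SVP in the gas phase.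

Back to the barriers, each one now set against the level of the geometry. Take the first single point: in electronic energy in the gas phase, the change from B3LYP-D3(BJ)/def2-SVP to B3LYP/6-31G(d)//B3LYP-D3(BJ)/def2-SVP raises the barrier, counted from the separated molecules, by 8.6 kcal/mol. What about the dispersion term? At B3LYP-D3(BJ)/def2-SVP, in electronic energy, the D3(BJ) dispersion term lowers the barrier, counted from the separated molecules, by 8.6 kcal/mol. Then the third single point: in electronic energy in the gas phase, the change from B3LYP-D3(BJ)/def2-SVP to M06-2X/def2-TZVP//B3LYP-D3(BJ)/def2-SVP raises the barrier, counted from the separated molecules, by 6.9 kcal/mol. And the fourth: in electronic energy in the gas phase, the change from B3LYP-D3(BJ)/def2-SVP to PBE0-D3(BJ)/def2-SVP//B3LYP-D3(BJ)/def2-SVP moves the barrier, counted from the separated molecules, by 0.9 kcal/mol: the two values count as about the same.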